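`Cn1[cH:7][cH:2][cH:6][c:4]1O`

One bond has to be made, C7-C4, and none has to be broken in this reaction: `Cn1[cH:7][cH:2][cH:6][c:4]1O>>CN1[C@@H:7]2[CH:2]=[CH:6][C@:4]12O`. The class of this step gathers steps that start from one molecule, drawn from two public data sets and recomputed alike, in each of which, as here, a carbon-carbon bond forms, an aromatic carbon-carbon bond becomes a double bond, two aromatic carbon-carbon bonds become single bonds and two aromatic carbon-nitrogen bonds become single bonds. The sorting looks at the changing bonds and at which of them share an atom, at nothing beyond in the molecule; the members hold up to 9 non-hydrogen atoms.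

What is the starting molecule? It is a pyrrole, a five-membered ring of one nitrogen and four carbons, with C7, C2, C6 and C4 in sequence round the ring. The nitrogen bears a methyl group and is bonded to both C7 and C4. C4 bears a hydroxyl group, and C7, C2 and C6 each bear one hydrogen.

Which bonds change inside that ring? C7-C4 forms across the ring, between the two carbons bonded to the nitrogen. C7-C2 drops to a single bond, C6-C4 drops to a single bond, and C2-C6 rises to a double bond.

What is new in the product? The new bond closes a three-membered ring of the nitrogen, C7 and C4, and a four-membered ring of C7, C2, C6 and C4 that holds the C2-C6 double bond. The two rings share C7-C4. C7 now bears the nitrogen, C2, C4 and one hydrogen; C4 bears the nitrogen, C6, C7 and the hydroxyl group.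

Gas phase, electronic energies, barriers from the minimum at the reactant end of the path; the geometries come from B3LYP-D3(BJ)/def2-SVP. This step's barrier reads 99.8 kcal/mol at B3LYP-D3(BJ)/def2-SVP and 96.8 kcal/mol at ωB97M-V/def2-TZVP, a move by -3.0 kcal/mol. Eight of ten of the 60 steps of its class computed alike show a move between -3.5 kcal/mol and -1.8 kcal/mol, with a median of -2.7 kcal/mol: this step lies inside that span. For a next step computed alike expect the barrier at ωB97M-V/def2-TZVP within 0.9 kcal/mol of its barrier at B3LYP-D3(BJ)/def2-SVP plus the class's median: it held in eight of ten or more of these steps. This step's own barriers, 99.8 kcal/mol at B3LYP-D3(BJ)/def2-SVP and 96.8 kcal/mol at ωB97M-V/def2-TZVP, differ by 3.0 kcal/mol; the sum with the median, 97.1 kcal/mol, is 0.3 kcal/mol off, within the allowance. This step is one of the 60 steps counted.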